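Question: what happens, bond by bond, in `C1CO[B:9]([CH2:7][C:5]#[CH:4])O1.CC(C)([N+](=O)[O-])[CH:8]=[O:6]>>CC(C)([N+](=O)[O-])[C@H:8]([CH:4]=[C:5]=[CH2:7])[O:6][B:9]1OCCO1`, and how high is the barrier?

As drawn, B9 stands in a five-membered ring between two oxygen atoms and carries the methylene carbon C7. C7 is joined to C5, and C5 is tied by the triple bond to C4, the end carbon, which bears a hydrogen. On the other molecule, C8 is the aldehyde carbon, double-bonded to O6, and its neighbour bears two methyl groups and the nitro group. Partner A is `[CH:4]#[C:5][CH2:7][B:9]1OCCO1`, which bears C4, C5, C7 and B9, and partner B is `CC(C)([CH:8]=[O:6])[N+](=O)[O-]`, which bears O6 and C8. As drawn, from left to right, this step is a propargylboration of an aldehyde, in which the far end of the triple bond takes the carbonyl carbon over a ring of six.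

Two bonds form, C4-C8 and B9-O6, and one breaks, C7-B9. In the same step O6-C8 drops to a single bond, C4-C5 drops to a double bond and C5-C7 rises to a double bond. In the product, C8 carries both C4 and O6, and boron keeps its ring. This leaves three questions. How far has each bond come at the transition state? What does it cost to bend each partner into shape? Where does the step end?

At the transition state the atoms C4, C5, C7, B9, O6 and C8 form a ring of six. The optimised structure has C4-C8 at 2.23 Å and B9-O6 at 1.55 Å and C7-B9 at 1.73 Å at the transition state. For comparison, the path has a C7-B9 distance of 1.58 Å at the reactant end of the path and a C4-C8 distance of 1.52 Å at the product end of the path.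

How far has each bond come? By bond order is meant the Wiberg bond order in the IAO basis, by charge the IAO charge, at B3LYP-D3(BJ)/def2-SVP. B9-O6 stands at 61% of its change in bond order at the transition state, while C4-C8 stands at 30% of its change in bond order. Likewise, C7-B9 stands at 29% of its change in bond order. At boron, along the path C7-B9 lags behind B9-O6. Around the rest of the ring, the saddle point has C4-C5 with a bond order of 2.49 at the transition state, C5-C7 with a bond order of 1.25 and O6-C8 with a bond order of 1.43. The three forming and breaking bonds have made 40% of their change in bond order on average, and the saddle point is early. The path has a single stage.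

Which motion carries the molecules over the saddle point? The calculation finds a single imaginary frequency of 277i cm-1, and of the stretching of the three forming and breaking bonds in the imaginary mode, C4-C8 makes up 83%.

Now the energies. Here the level is ωB97M-V/def2-TZVP//B3LYP-D3(BJ)/def2-SVP in the gas phase, energies are told in electronic energy and a barrier is measured from the complex of the two partners, save where something else is named. As for the cost of bending each partner into shape, the electronic distortion energy of partner A at B3LYP-D3(BJ)/def2-SVP in the gas phase, 37.9 kcal/mol, is larger than that of partner B, 9.9 kcal/mol. Against this cost stands an electronic interaction energy of -49.0 kcal/mol between the two distorted partners at the transition state at B3LYP-D3(BJ)/def2-SVP in the gas phase.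

For the height of the step, the calculation gives a barrier of 13.2 kcal/mol above the complex of the two partners, in electronic energy at ωB97M-V/def2-TZVP//B3LYP-D3(BJ)/def2-SVP in the gas phase. The step ends with a reaction energy of -35.8 kcal/mol between the minima at the two ends of the path, in electronic energy at ωB97M-V/def2-TZVP//B3LYP-D3(BJ)/def2-SVP in the gas phase.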